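Which bonds are made and broken in `CC[C@H:3]([CH:4]=[CH2:2])[N+:5](C)(C)[O-:1]>>CC/[CH:3]=[CH:4]/[CH2:2][O:1][N:5](C)C`, and what are the molecules on its two sides?

The step drawn here, read from left to right, is a [2,3]-Meisenheimer rearrangement of an allylic amine oxide.

C2-O1 forms and C3-N5 breaks. C4-C3 rises to a double bond, and C2-C4 drops to a single bond. In the reactant, an amine oxide, N5 carries a positive formal charge and four substituents: O1, two methyl groups and C3. O1 carries the negative formal charge. C3 is a stereocentre bearing one hydrogen, an ethyl group and the vinyl group made up of C4 and C2, with C2 as its methylene end. The product is an uncharged, open-chain hydroxylamine ether, in which O1 stands between C2 and N5, and N5 bears two methyl groups. C2 is a methylene group joined to C4. The double bond between C3 and C4 is drawn trans, with the ethyl group on C3 and C2 on C4, and C3 is no longer a stereocentre.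

Reaction energies are differences between the reactant and the product, each at its lowest located minimum; all energies are electronic energies in the gas phase; one set of geometries, optimised at B3LYP-D3(BJ)/def2-SVP, serves both levels. The reaction energy of this step is -16.5 kcal/mol at B3LYP-D3(BJ)/def2-SVP, -13.1 kcal/mol at B3LYP-D3(BJ)/def2-TZVP: the reaction energy shifts by +3.4 kcal/mol. Within the class, over 91 counted steps, the median shift is +3.5 kcal/mol and eight of ten fall between +2.6 kcal/mol and +4.5 kcal/mol; this step, not one of those counted, lies inside that span. As to a further step of the class, the estimate of the reaction energy at B3LYP-D3(BJ)/def2-TZVP is the value at B3LYP-D3(BJ)/def2-SVP plus 3.5 kcal/mol, usually to within 1.0 kcal/mol, as far as that span reaches from the median; the margin tells how well the one level can stand in for the other in this class, not how accurate either is. Worked on this step, -16.5 kcal/mol plus 3.5 kcal/mol makes -13.0 kcal/mol, where B3LYP-D3(BJ)/def2-TZVP gives -13.1 kcal/mol, 0.1 kcal/mol away, inside the margin; the rule aside, 3.4 kcal/mol separates the value at B3LYP-D3(BJ)/def2-SVP from the value at B3LYP-D3(BJ)/def2-TZVP.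

How often such an estimate holds was counted on some computed cases of the class; for further cases it may hold less often.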